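Look first at the two molecules as drawn, `CC[C@@:1]1(C2CCCC2)[CH2:4][C:7](=O)[O:8]1` and `CC[C@@:1]1(C2OCCO2)[CH2:4][C:7](=O)[O:8]1`. Each is a lactone with a four-membered ring. In that ring, C1 bears an ethyl group and one further group, C4 is a methylene, C7 is the carbonyl carbon, and O8 is the ring oxygen that links C7 back to C1. What has been changed? That further group on C1 and nothing else: a cyclopentyl group in the first member, a five-membered ring with two oxygens in the second. Where does it sit relative to the reacting atoms? Directly on C1, an atom that loses its bond to O8. The cyclopentyl group is attached through a carbon with carbon and hydrogen neighbours. The group with two oxygens is attached through a carbon that carries both ring oxygens. And what must happen in the step? C4-C7 breaks and C1-O8 breaks, C4-C1 and C7-O8 rise to double bonds, and carbon dioxide leaves.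

What would you expect from these structures alone? The forecaster reasoned that C1-O8 would break in advance of C4-C7. It reasoned that C1 would then carry positive charge at the transition state. The forecaster expected the cyclopentyl group to feed electron density to C1. It expected the two oxygens of the other group to pull electron density away from C1. It concluded that the cyclopentyl member would have the lower barrier, and it guessed a size for the gap between the two.

Energies are given in electronic energy at ωB97M-V/def2-TZVP//B3LYP-D3(BJ)/def2-SVP in the gas phase, unless something else is named, and a barrier is counted from the reactant at its lowest located minimum. The blind forecast that the cyclopentyl member would have the lower barrier holds: the barrier in electronic energy above the reactant at its lowest located minimum at ωB97M-V/def2-TZVP//B3LYP-D3(BJ)/def2-SVP in the gas phase for the 1,3-dioxolan-2-yl member, 40.0 kcal/mol, is higher than that for the cyclopentyl member, 36.6 kcal/mol. On the size of the gap, the blind forecast of 2.5 kcal/mol for the gap by which the cyclopentyl member would lie below the other, both barriers taken in electronic energy above the reactant at its lowest located minimum at ωB97M-V/def2-TZVP//B3LYP-D3(BJ)/def2-SVP in the gas phase, came out 0.9 kcal/mol too small, which counts as a hit. And the gap in plain figures? The barrier in electronic energy above the reactant at its lowest located minimum at ωB97M-V/def2-TZVP//B3LYP-D3(BJ)/def2-SVP in the gas phase of the 1,3-dioxolan-2-yl member lies 3.4 kcal/mol above that of the cyclopentyl member.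

Now you can look inside each transition state, bond by bond. By bond order is meant the Wiberg bond order in the IAO basis, at B3LYP-D3(BJ)/def2-SVP. The changed group sits on C1. The bonds to ask about are C1-O8 and then C4-C7. Which of the two has come further? At the transition state of the cyclopentyl member, C4-C7 is less advanced than C1-O8. Swap in the group with the two oxygens and look again: at the transition state of the 1,3-dioxolan-2-yl member, C1-O8 is further along than C4-C7. What about the share of change in each bond, and how evenly the two go? The two members are about the same in the mean share of their change in bond order that the two breaking bonds have made, the share of its change in bond order that C4-C7 has made, the share of its change in bond order that C1-O8 has made and the synchronicity, all at the transition state.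

Where does the step end, once the alkene and carbon dioxide have separated? The reaction energy in electronic energy between the separate, relaxed molecules of the two sides at ωB97M-V/def2-TZVP//B3LYP-D3(BJ)/def2-SVP in the gas phase for the cyclopentyl member, -3.7 kcal/mol, and that for the 1,3-dioxolan-2-yl member, -3.1 kcal/mol, are about the same. And how far does the gap between the barriers hang on the method? The barrier in electronic energy above the reactant at its lowest located minimum at B3LYP-D3(BJ)/def2-SVP in the gas phase for the 1,3-dioxolan-2-yl member, 35.1 kcal/mol, is higher than that for the cyclopentyl member, 31.9 kcal/mol.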